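The diene `[CH2:6]=[CH:5][C:8](=[CH2:1])F` carries a fluorine on its inner carbon C8; the neighbouring C1 and the remote C6 are both unsubstituted methylene ends, and C5 bears one hydrogen. In the alkene `[CH2:2]=[C:4](Cl)C(=O)OC`, C4 holds a chlorine and a methyl ester group, whereas C2 is a plain methylene end. With labels the step is written `F[C:8]([CH:5]=[CH2:6])=[CH2:1].COC(=O)[C:4](Cl)=[CH2:2]>>COC(=O)[C@@:4]1(Cl)[CH2:6][CH:5]=[C:8](F)[CH2:1][CH2:2]1`. Two bonds form, C6-C4 and C1-C2. The bonds C6-C5, C8-C1 and C4-C2 each drop to a single bond, and C5-C8 rises to a double bond. The product is a cyclohexene with fluorine on its ring alkene and a quaternary carbon that carries chlorine and the ester group. At the saddle point the reacting atoms form a ring of six atoms, in the exo arrangement, with the ester carbonyl group s-cis to the reacting C4-C2 double bond.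

From the structures alone, the forecaster reasoned that chlorine and the ester group both pull electron density out of the alkene partner. The forecaster judged fluorine to be a weak donor through its lone pairs that also takes density back through the single bond, so the diene should be activated only slightly. For the exo approach it expected a lost stabilising overlap and a relief of pressure at C4 to cancel, so that the barrier should be an ordinary one for a cycloaddition of moderate activation. Two single bonds bought with two double-bond components should make the step release a good deal of energy, and the forecaster thought that the quaternary centre would take something away from that release.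

How high is the saddle point? A convention comes before any value: what follows is electronic energy at ωB97M-V/def2-TZVP on geometries from B3LYP-D3(BJ)/def2-SVP in the gas phase wherever nothing else is named, with each barrier counted from the separated molecules. In that convention the calculation finds a barrier in electronic energy above the separated molecules at ωB97M-V/def2-TZVP//B3LYP-D3(BJ)/def2-SVP in the gas phase that comes to 18.5 kcal/mol. On this height, the blind forecast of 21.0 kcal/mol for the barrier in electronic energy above the separated molecules at ωB97M-V/def2-TZVP//B3LYP-D3(BJ)/def2-SVP in the gas phase was 2.5 kcal/mol too high. The product side lies at a -49.8 kcal/mol reaction energy in electronic energy between the separate, relaxed molecules of the two sides at ωB97M-V/def2-TZVP//B3LYP-D3(BJ)/def2-SVP in the gas phase. The blind forecast of -37.0 kcal/mol for the reaction energy in electronic energy between the separate, relaxed molecules of the two sides at ωB97M-V/def2-TZVP//B3LYP-D3(BJ)/def2-SVP in the gas phase was 12.8 kcal/mol too high.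

The same saddle point gives other values when the unchanged geometries are evaluated with other functionals and basis sets: the barrier in electronic energy above the separated molecules in the gas phase, always with the saddle point and the minima on both sides as optimised at B3LYP-D3(BJ)/def2-SVP, comes to 11.4 kcal/mol at B3LYP-D3(BJ)/def2-SVP, 15.8 kcal/mol at M06-2X/6-311+G(d,p), 14.6 kcal/mol at M06-2X/6-31G(d), 17.3 kcal/mol at ωB97X-D/6-311+G(d,p) and 18.5 kcal/mol at ωB97M-V/def2-TZVP. Each entry can also be read as a shift against the level of the geometry. Set against B3LYP-D3(BJ)/def2-SVP, M06-2X/6-31G(d)//B3LYP-D3(BJ)/def2-SVP raises the barrier, counted from the separated molecules, by 3.2 kcal/mol, both in electronic energy in the gas phase. With the other basis set on that functional, set against B3LYP-D3(BJ)/def2-SVP, M06-2X/6-311+G(d,p)//B3LYP-D3(BJ)/def2-SVP raises the barrier, counted from the separated molecules, by 4.4 kcal/mol, both in electronic energy in the gas phase. For the third method, set against B3LYP-D3(BJ)/def2-SVP, ωB97X-D/6-311+G(d,p)//B3LYP-D3(BJ)/def2-SVP raises the barrier, counted from the separated molecules, by 5.9 kcal/mol, both in electronic energy in the gas phase.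

The medium is varied last. For toluene, going from the gas phase to a conductor-like polarizable continuum model of toluene at B3LYP-D3(BJ)/def2-SVP, in electronic energy, moves the barrier, counted from the separated molecules, by 0.0 kcal/mol, which counts as about the same, and going from the gas phase to the SMD (solvation model based on density) continuum model of toluene at B3LYP-D3(BJ)/def2-SVP, in electronic energy, moves the barrier, counted from the separated molecules, by 0.5 kcal/mol, which counts as about the same. For acetonitrile, going from the gas phase to a conductor-like polarizable continuum model of acetonitrile at B3LYP-D3(BJ)/def2-SVP, in electronic energy, moves the barrier, counted from the separated molecules, by 0.1 kcal/mol, which counts as about the same, and going from the gas phase to the SMD (solvation model based on density) continuum model of acetonitrile at B3LYP-D3(BJ)/def2-SVP, in electronic energy, moves the barrier, counted from the separated molecules, by 0.9 kcal/mol, which counts as about the same.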